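The ethyl member: `CC[C:8]1=[CH:5][S:4][C:2](C)(C)[CH:6]=[CH:3]1>>CC/[C:8]([CH:5]=[S:4])=[CH:3]/[CH:6]=[C:2](C)C`. The 4-bromophenyl member: `C[C:2]1(C)[CH:6]=[CH:3][C:8](c2ccc(Br)cc2)=[CH:5][S:4]1>>C[C:2](C)=[CH:6]/[CH:3]=[C:8](/c1ccc(Br)cc1)[CH:5]=[S:4]`. The two reactions shown share their class: either one, taken from left to right as drawn, is a six-electron ring opening of a 2H-thiopyran, in which the bond from sulfur to the saturated ring carbon breaks, to an open-chain thiocarbonyl compound with a cis middle double bond.

One thing differs between the two drawings: the group on C8, ethyl in the ethyl member and 4-bromophenyl in the 4-bromophenyl member. On the left-hand side of each reaction stands a six-membered ring of S4, C2, C6, C3, C8 and C5, with sulfur as its one heteroatom. On the right-hand side stands an open chain, with S4 at one end and C2, carrying its two methyl groups, at the other. The bond changes are the same for both members. S4-C2 breaks, and the ring is gone. S4-C5 rises to a double bond, which makes the thiocarbonyl end of the chain. C2-C6 rises to a double bond at the other end, and C3-C8 rises to a double bond in the middle. C8-C5 and C6-C3, the two ring double bonds of the left-hand side, each drops to a single bond. The group sits on C8 on both sides, and C8 is itself an atom whose bonds change, as an end of C8-C5 and of C3-C8. The broken bond lies further off: C5 stands between C8 and S4, and C3 and C6 stand between C8 and C2.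

Only the kind of energy changes; level and medium stay B3LYP-D3(BJ)/def2-SVP and the gas phase; the same structures, optimised at B3LYP-D3(BJ)/def2-SVP, are used for both kinds of energy, and the harmonic frequencies come from that level; a reaction energy is, for both members, the difference between the reactant and the product, each at its lowest located minimum, left-hand side subtracted from right-hand side; lower means further towards the negative; at 1.0 kcal/mol or less apart, two reaction energies are too close to call; free energy is meant at 298.15 K, with each molecule as an ideal gas at 1 atm. For the reaction energy in electronic energy the calculation returns 10.5 kcal/mol for the ethyl member and 13.3 kcal/mol for the 4-bromophenyl member: a difference of 2.8 kcal/mol, and the ethyl member lies lower. In free energy, 7.7 kcal/mol is computed as the reaction energy of the ethyl member, 10.2 kcal/mol as that of the 4-bromophenyl member: a difference of 2.5 kcal/mol, and the ethyl member lies lower. Subtracting the ethyl member's reaction energy from the 4-bromophenyl member's gives the energy of a formal exchange: the 4-bromophenyl member's reaction forwards, the ethyl member's backwards. Between electronic energy and free energy the shifts in reaction energy are -2.8 kcal/mol for the ethyl member, -3.1 kcal/mol for the 4-bromophenyl member; the difference between the two changes by 0.3 kcal/mol, from +2.8 kcal/mol to +2.5 kcal/mol. In this class, where 222 pairs of 205 reactions are counted, the median shift of a reaction energy is 2.8 kcal/mol in size, the median change of a difference 0.3 kcal/mol; eight in ten differences change by 0.6 kcal/mol or less; of 181 pairs with a lower member in electronic energy, that member is still the lower in free energy in 171, the other one in none, and the call is too close in 10; that count includes this pair. If a further pair from the class is to be judged, the difference in electronic energy serves as the estimate in free energy, to within 0.6 kcal/mol eight times out of ten; the ranking is kept in 171 of 181 ranked pairs; for a single reaction energy the median shift is 2.8 kcal/mol, two times the difference's 0.3 kcal/mol or more; what is measured is the change of the kind of energy, not the error of the harmonic treatment. The rule, applied to this pair, misses by 0.3 kcal/mol, within the 0.6 kcal/mol allowed; the ranking is the same both times: the ethyl member lies lower in electronic energy and in free energy.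

How often such an estimate holds was counted on some computed cases of the class; for further cases it may hold less often.

With the geometries unchanged, a better level, ωB97M-V/def2-TZVP, gives electronic reaction energies of +17.5 kcal/mol for the ethyl member and +19.5 kcal/mol for the 4-bromophenyl member.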